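The bonds that have to be made and broken, named by their atom labels, can be read from the reaction as drawn: `CC(C)[C@@H:8](C)[C:2](=O)[N:9]=[N+:7]=[N-:1]>>CC(C)[C@@H:8](C)[N:9]=[C:2]=O.[N:7]#[N:1]`. As drawn, from left to right, this step is a Curtius rearrangement. The reactant is an acyl azide with a branched alkyl group on the carbonyl carbon. C2 carries the carbonyl oxygen, C8 and N9. C8 is a stereocentre: it bears one hydrogen, a methyl group, an isopropyl group and C2. The azide group is a chain of three nitrogen atoms, N9, N7 and N1, drawn with double bonds N9-N7 and N7-N1, a formal positive charge on N7 and a formal negative charge on N1. N9 is the nitrogen bonded to C2. Two bonds break, C8-C2 and N9-N7, and one bond forms, C8-N9. C8 and N9 both stand on C2 in the reactant, so the new bond joins the two atoms that flank that carbon. The same step changes two further bonds. C2-N9 rises to a double bond, and N7-N1, double as drawn in the reactant, is triple as drawn in the product. With N9-N7 broken, N7 and N1 leave as a separate molecule, dinitrogen, `N#N`, and neither carries a formal charge. The other product is the isocyanate `CC(C)[C@@H:8](C)[N:9]=[C:2]=O`: N9 now bears C8 and a double bond to C2, C2 bears double bonds to N9 and the oxygen, and C8 keeps its hydrogen, methyl group and isopropyl group. On geometries from B3LYP-D3(BJ)/def2-SVP throughout: electronic energies in the gas phase, with barriers from the reactant at its lowest located minimum. At B3LYP/def2-SVP this step's barrier is 33.6 kcal/mol, at B3LYP-D3(BJ)/def2-SVP 33.7 kcal/mol: a move by +0.1 kcal/mol. Eight of ten of the 203 steps of its class computed alike show a move between -0.2 kcal/mol and +0.6 kcal/mol, with a median of +0.3 kcal/mol: this step lies inside that span. A small median move, +0.3 kcal/mol: on a next step of this class computed alike allow for 0.5 kcal/mol around the barrier at B3LYP/def2-SVP with the median added: so near the sum came to the barrier at B3LYP-D3(BJ)/def2-SVP in eight of ten or more of these steps. For this step too the sum came within the allowance: 33.9 kcal/mol, 0.2 kcal/mol from its barrier at B3LYP-D3(BJ)/def2-SVP. B3LYP-D3(BJ)/def2-SVP puts this step's barrier too high: on the same geometries ωB97M-V/def2-TZVP gives 25.8 kcal/mol.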